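The bonds that have to be made and broken carry the atom labels of the reaction as drawn: `N#C[C@@H:8]([CH3:9])[CH2:5][CH2:6]O>>N#C[CH:8]=[CH2:9].O[CH:6]=[CH2:5].[H][H]`. The class of this step gathers steps that start from one molecule, drawn from two public data sets and recomputed at one level, in each of which, as here, a hydrogen-hydrogen bond forms, a carbon-carbon bond breaks, two carbon-hydrogen bonds break and two carbon-carbon single bonds become double bonds. The class takes in which changing bonds share an atom and leaves out all else in a structure; in size the members go up to 8 non-hydrogen atoms.

The bonds in question are H9-H6, C9-H9, C6-H6 and C8-C5, with C9-C8 and C5-C6 as the two bonds of changing order. The reactant `[CH3:9][C@H:8](C#N)[CH2:5][CH2:6]O` is an open-chain hydroxy nitrile. Its stereocentre, C8, bears the cyano group, one hydrogen, the methyl carbon C9 and the methylene carbon C5. C5 is joined to C6, which carries the hydroxyl group and two hydrogens, H6 being one of them. H9 is one of the three hydrogens on C9. The C8-C5 bond breaks, and this divides the carbon chain into two fragments. C9-H9 breaks, C6-H6 breaks, and H9-H6 forms. C9-C8 rises to a double bond, and C5-C6 rises to a double bond. At the saddle point the reacting atoms form a ring of six atoms. Three molecules stand on the product side: acrylonitrile `[CH2:9]=[CH:8]C#N`, with C8 bearing the cyano group and one hydrogen on its new double bond; vinyl alcohol `[CH2:5]=[CH:6]O`, with C6 bearing the hydroxyl group and one hydrogen on its new double bond; and dihydrogen `[H][H]`.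

In this class one molecule passes through the saddle point; its barriers here are measured from the minimum at the reactant end of the path, at B3LYP-D3(BJ)/def2-SVP, gas phase, on that level's own geometries and harmonic frequencies. To the electronic barrier is added the change in zero-point energy, the energy that a molecule's vibrations keep even at absolute zero. This step has an electronic barrier of 87.3 kcal/mol; with zero-point energy it stands at 79.6 kcal/mol: a correction of -7.7 kcal/mol. 32 steps counted for the class: a median correction of -7.0 kcal/mol, four in five between -7.8 kcal/mol and -5.8 kcal/mol; this step's correction lies inside that range. On a further step of the class take 7.0 kcal/mol off the electronic barrier and keep a margin of 1.2 kcal/mol: that held in at least four of five counted steps. Here: 80.3 kcal/mol with the median correction, 79.6 kcal/mol by the calculation: 0.7 kcal/mol apart, inside the margin. With the geometries unchanged, a better level, ωB97M-V/def2-TZVP, gives this step an electronic barrier of 96.7 kcal/mol.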